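A: On seeing `[C:1](C)(=[O:4])[O:9][C@@H:3]1[C@H](O)[C@H](C=C[C@H:8]1O)O[C@@H]1[C@@H](O)C=C[C@@H](O)[C@H]1O>>[OH:4][C:1](=[O:9])C.[C@@H]1(C=C[C@H]([C@H]([C@@H]1O[C@H]1C=C[C:8](=[CH:3][C@@H]1O)O)O)O)O`, the forecaster thought that the carbonyl oxygen O4 would reach across to take H8 from C8 as O9-C3 broke.

B: This is a loss of acetic acid from an acetate. What did the forecaster count in the step's favour?

A: The forecaster reasoned that the C8-H8 bond would be weak because C8 was allylic and carried a hydroxyl group. It argued that the new C3-C8 double bond would be conjugated with the ring alkene and would bear a donating hydroxyl group. The forecaster expected the stabilisation of that dienol to be partly felt at the saddle point.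

B: What counted against it?

A: The forecaster argued that C3 was not allylic and sat beside a carbon with a withdrawing hydroxyl group. It reasoned that charge separation building at C3 would be poorly supported.

B: And the bonds at the saddle point?

A: The forecaster pictured an asynchronous transition state, with cleavage of O9-C3 running ahead of the proton transfer. It expected O9-C3 to be stretched on that account. It expected C8-H8 to be clearly elongated because that bond was weak and activated, with H8 closer to C8 than to O4.

B: What stands behind the calculation?

A: The origin of both geometries and energies is OrbMol v2 (a neural network potential). The potential approximates ωB97M-V/def2-TZVPD. A small network taught on like steps at the potential's target DFT level adjusted the electronic energies and left the geometries unchanged. Numbers mean gas-phase free energy (low modes treated after Grimme, 1 atm and 298 K), counted from the minimum on the reactant side.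

B: How high is the step?

A: The calculation arrives at an activation barrier of 36.4 kcal/mol. The blind forecast of 40.0 kcal/mol for the barrier came out 3.6 kcal/mol too high. The path started from one initial conformer.

B: And the step as a whole?

A: It carries a reaction energy that comes to -7.4 kcal/mol between the path's two minima, the products lying together as one complex.

B: What of O9-C3?

A: That bond shows O9-C3 at 1.45 Å at the reactant end of the path, beside an O9-C3 length of 2.05 Å at the transition state. The forecast of 2.12 Å for O9-C3 ended up 0.07 Å too long.

B: And the bond that forms to H8?

A: O4-H8 shows O4-H8 at 1.36 Å in the transition state, beside O4-H8 of length 0.98 Å at the product end.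

B: How far have the bonds changed at the transition state?

A: Bond orders are of Wiberg's kind, taken from GFN2-xTB. The breaking bond comes with an O9-C3 bond order of 0.29 at the transition state, and the forming bond with an O4-H8 bond order of 0.33. Around C1 stand a C1-O4 bond order of 1.44 and a C1-O9 bond order of 1.44. The ring bond has a C3-C8 bond order of 1.30, and the bond that gives up H8 has a C8-H8 bond order of 0.47.

B: What is the length of C8-H8?

A: That bond shows C8-H8 at 1.09 Å at the path's reactant end, beside a C8-H8 distance of 1.28 Å at the saddle. The forecast of 1.30 Å for C8-H8 was 0.02 Å too long. The drawing leaves out a hydrogen bond from a hydroxyl hydrogen to O9, present at all three points. The correction enters the electronic energy only, and the thermal terms are the potential's own.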